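`[H]/[N:1]=[CH:5]/[C:7](C(=O)O)([NH2:2])[CH2:3]C`

Two bonds have to be made, C5-C3 and N1-H2, and two have to be broken, C3-C7 and N2-H2. The reactant `[H]/[N:1]=[CH:5]/[C:7](C(=O)O)([NH2:2])[CH2:3]C` carries four groups on the quaternary carbon C7: the amino nitrogen N2 with its hydrogen H2, the carboxylic acid group, the ethyl group attached through the methylene carbon C3, and the imine carbon C5, which is doubly bonded to N1. In the product `[H]/[N:2]=[C:7](\C(=O)O)[CH:5]([NH2:1])[CH2:3]C` the ethyl group stands on C5, the former H2 stands on N1, and the double bond to nitrogen has changed its place. C7-N2 rises to a double bond, and C5-N1 drops to a single bond. The step is thus a shift of the ethyl group from one carbon to its neighbour, joined to a transfer of hydrogen from one nitrogen to the other. The reacting atoms N1, C5, C3, C7, N2 and H2 form a ring of six atoms at the transition state.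

The drawn structures leave several things open. Do the hydrogen transfer and the carbon shift go side by side, or one after the other? Where on the path does the transition state lie? How high is the barrier?

Two conventions are needed to follow the path. For the bonds, by bond order is meant the Wiberg bond order in the IAO basis, by charge the IAO charge. For the energies, energies are given in electronic energy at B3LYP-D3(BJ)/def2-SVP in the gas phase, unless something else is named, and a barrier is counted from the minimum at the reactant end of the path.

The place to look is the top of the path, with attention to where H2 stands between the two nitrogen atoms and where C3 stands between the two carbon atoms. The calculation finds that at 34% of the stretch of the path in which the bonds change the electronic energy at B3LYP-D3(BJ)/def2-SVP in the gas phase is 51.1 kcal/mol above the minimum at the reactant end of the path, with C5-C3 at 2.32 Å (bond order 0.20), N1-H2 at 1.09 Å (0.69), C3-C7 at 1.90 Å (0.51), N2-H2 at 1.69 Å (0.19). This point is the saddle point itself, and the transition state comes at 34% of the stretch of the path in which the bonds change.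

How do the two partners of the hydrogen transfer compare there, and how does the migrating carbon compare with them? For the pair of bonds to hydrogen, at the transition state, N2-H2 and N1-H2 are about equally far along. For the bond that C3 gives up against the bond that it takes up, at the transition state, C3-C7 is further along than C5-C3.

The same questions can be put to the path as a whole. On the hydrogen side, along the path N2-H2 and N1-H2 change together. Set against the new carbon-carbon bond, along the path N2-H2 changes before C5-C3, and along the path C3-C7 changes before C5-C3. The midpoints locate this: N2-H2 reaches half of its change at 22% of the stretch of the path in which the bonds change, whereas C5-C3 reaches half of its change at 65% of that stretch.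

What remains is the product end of the stretch, where the matter of interest is how close C3 has come to C5 and what is left of its link to C7. In the computed path, at 99% of the stretch of the path in which the bonds change the electronic energy at B3LYP-D3(BJ)/def2-SVP in the gas phase is 18.9 kcal/mol above the minimum at the reactant end of the path, with C5-C3 at 1.77 Å (bond order 0.83), N1-H2 at 1.02 Å (0.89), C3-C7 at 2.29 Å (0.05), N2-H2 at 2.24 Å (0.02).

The height of the step is the remaining question. The path's own top corresponds to a 51.1 kcal/mol barrier in electronic energy above the minimum at the reactant end of the path at B3LYP-D3(BJ)/def2-SVP in the gas phase. A single-point energy on the same geometries yields a 55.6 kcal/mol barrier in electronic energy above the minimum at the reactant end of the path at ωB97M-V/def2-TZVP//B3LYP-D3(BJ)/def2-SVP in the gas phase.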